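Look at what sits on the atoms that react. In `CO[c:7]1c(=O)o[cH:8][cH:4][cH:5]1` C7 carries a methoxy group and is bonded to the lactone carbonyl carbon, C8 is bonded to the ring oxygen, and C5 and C4 link these two ring carbons. In `CO[C:9]#[CH:2]` C9 carries a methoxy group, and C2 at the other end of the triple bond carries a hydrogen. The whole step is drawn as `CO[c:7]1c(=O)o[cH:8][cH:4][cH:5]1.CO[C:9]#[CH:2]>>CO[C@:7]12C(=O)O[C@H:8]([CH:4]=[CH:5]1)[CH:2]=[C:9]2OC`. The step drawn here, read from left to right, is a Diels-Alder reaction of a 2-pyrone with an alkyne. Which bonds form? C7-C9 and C8-C2, as you can read off the drawing.

Now here is what a forecaster expected from the structures alone. The forecaster reasoned that the methoxy group on C9 would push electron density onto C2 and make it the nucleophilic end of the alkyne. The forecaster expected C8 to accept that density best because of the conjugated chain running from it into the lactone carbonyl. C8-C2 should therefore change before C7-C9. The forecaster argued that C7-C9 would lag but still form in the same event. It concluded that the path should run in one stage with no intermediate. The forecaster inferred the height of the barrier from two expected costs: an alkyne would be a poorer partner than an alkene, and the pyrone would have to give up its conjugative stabilisation. It judged that the transition state would be central.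

Now follow the path from the reactant end. For what comes next, unless something else is named, an energy here is an electronic energy at B3LYP-D3(BJ)/def2-SVP in the gas phase, and a barrier is counted from the complex of the two partners. The bond orders are of Wiberg's kind, in the IAO basis. Keep your eye on C7-C9 and C8-C2 from here on. 4% into the stretch of the path in which the bonds change, the electronic energy at B3LYP-D3(BJ)/def2-SVP in the gas phase stands at 16.3 kcal/mol above the complex of the two partners; C7-C9 is 2.68 Å long (bond order 0.05), C8-C2 is 2.54 Å long (0.07).

Where does the transition state lie? The transition state lies at 34% of the stretch of the path in which the bonds change. Turn to C7-C9 and C8-C2 once more: 34% into the stretch of the path in which the bonds change, the electronic energy at B3LYP-D3(BJ)/def2-SVP in the gas phase stands at 24.6 kcal/mol above the complex of the two partners; C7-C9 is 2.41 Å long (bond order 0.21), C8-C2 is 2.15 Å long (0.36). The blind forecast that the transition state would be central does not hold: judged by how far the bond changes have come at the transition state, 29% on average (under 40% early, over 60% late), the transition state is early; the per cent of the stretch says where it lies on the way, which is another measure. As for the sequence, the blind forecast that C8-C2 would change before C7-C9 along the path has the numbers leaning in its favour: they put C8-C2 ahead, though not by enough on every measure for a firm call. On the shape of the path, the forecast that the path would run in one stage holds: the path has a single stage.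

How high is the climb? The calculation gives a barrier of 26.9 kcal/mol in electronic energy above the complex of the two partners at ωB97M-V/def2-TZVP//B3LYP-D3(BJ)/def2-SVP in the gas phase. Beside it stands a barrier of 24.6 kcal/mol in electronic energy above the complex of the two partners at B3LYP-D3(BJ)/def2-SVP in the gas phase. The blind forecast of 22.0 kcal/mol for the barrier in electronic energy above the complex of the two partners at B3LYP-D3(BJ)/def2-SVP in the gas phase was 2.6 kcal/mol too low.

The point at 34% of the stretch of the path in which the bonds change is not the path's end: its energy stands 59.5 kcal/mol above the minimum at the product end of the path. The step has a -34.9 kcal/mol reaction energy in electronic energy between the minima at the two ends of the path at B3LYP-D3(BJ)/def2-SVP in the gas phase.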